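I start with what is drawn. The first molecule is `N#C[C:7]1([NH2:1])C[O:2]1`. It holds a three-membered ring of C7, O2 and a methylene carbon. C7 carries two further groups: a cyano group and the amino nitrogen N1, which bears H1. The second molecule is plain ethene, `[CH2:9]=[CH2:3]`, two methylene ends, C9 and C3, with nothing else on them.

Now the product, `[H]/[N:1]=[C:7](/C#N)C[O:2][CH2:3][CH3:9]`. I go through the bonds one by one. O2 is now bonded to C3, so C3-O2 forms. The former H1 now sits on C9, so C9-H1 forms. N1 has given up that hydrogen, so N1-H1 breaks. The small ring is gone, so C7-O2 breaks. C7-N1 rises to a double bond. C3-C9 drops to a single bond. The cyano group and the ring's methylene carbon stay bonded as they were.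

I count the reacting atoms: N1, H1, C9, C3, O2, C7. At the saddle point they form a ring of six atoms. I commit to that as the step.

Next I need the convention for the energies. Throughout, energies are given in electronic energy at B3LYP-D3(BJ)/def2-SVP in the gas phase, unless something else is named, and a barrier is counted from the separated molecules. The saddle point and the minima on both sides were optimised at that level, and every other level is a single point on those structures.

How high is the climb at the geometry's own level? The calculation gives a 36.6 kcal/mol barrier in electronic energy above the separated molecules at B3LYP-D3(BJ)/def2-SVP in the gas phase.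

How much does this number move when the level changes? I take the closest name to begin with. The calculation gives a 42.3 kcal/mol barrier in electronic energy above the separated molecules at B3LYP/def2-SVP//B3LYP-D3(BJ)/def2-SVP in the gas phase. Against the geometry's own level, in electronic energy in the gas phase, the change from B3LYP-D3(BJ)/def2-SVP to B3LYP/def2-SVP//B3LYP-D3(BJ)/def2-SVP raises the barrier, counted from the separated molecules, by 5.7 kcal/mol.

Then I go on to the next name. The calculation gives a 53.4 kcal/mol barrier in electronic energy above the separated molecules at M06-2X/def2-TZVP//B3LYP-D3(BJ)/def2-SVP in the gas phase. Here in electronic energy in the gas phase, the change from B3LYP-D3(BJ)/def2-SVP to M06-2X/def2-TZVP//B3LYP-D3(BJ)/def2-SVP raises the barrier, counted from the separated molecules, by 16.7 kcal/mol.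

One name is left. The calculation gives a 50.5 kcal/mol barrier in electronic energy above the separated molecules at ωB97M-V/def2-TZVP//B3LYP-D3(BJ)/def2-SVP in the gas phase. For this one, in electronic energy in the gas phase, the change from B3LYP-D3(BJ)/def2-SVP to ωB97M-V/def2-TZVP//B3LYP-D3(BJ)/def2-SVP raises the barrier, counted from the separated molecules, by 13.8 kcal/mol.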